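`C=C[CH2:4][CH2:3][O:8][C:2](C(F)(F)F)=[O:7]`

Let me read the groups off the drawing. C4 carries a vinyl group and the hydrogen H4. C3 is a methylene next to it and holds O8. O8 links C3 to the carbonyl carbon C2. C2 bears the carbonyl oxygen O7 and a trifluoromethyl group.

I write the step down: `C=C[CH2:4][CH2:3][O:8][C:2](C(F)(F)F)=[O:7]>>C=C[CH:4]=[CH2:3].FC(F)(F)[C:2](=[O:8])[OH:7]`. The step drawn here, read from left to right, is an ester pyrolysis (syn elimination of an acid from a carboxylic or carbonic ester).

Now the bonds. H4-O7 forms. H4-C4 breaks. C3-O8 breaks. C4-C3 rises to a double bond, right next to the vinyl group. C2-O7 drops to a single bond, and O8-C2 rises to a double bond. That leaves `C=C[CH:4]=[CH2:3]` and `[O:8]=[C:2]([OH:7])C(F)(F)F`. Going round from H4, I count C4, C3, O8, C2 and O7: the reacting atoms form a ring of six atoms at the transition state.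

What would one expect from these structures alone? The forecaster reasoned that the trifluoromethyl group would make the loosening of C3-O8 much easier. The forecaster argued that the vinyl group should spread partial positive character at C4 over the allyl system, a mistaken premise: in an ester pyrolysis that character develops at C3, which loses O8, while C4 gives up a proton. On the forecaster's reasoning, both features should bring the barrier below that of a simple ester. The forecaster expected H4-C4 to change before H4-O7. A central transition state and a path in one stage were expected as well.

Now I walk the path. I need the scale first. The level is B3LYP-D3(BJ)/def2-SVP in the gas phase and the energies are given in electronic energy, unless something else is named; a barrier is counted from the minimum at the reactant end of the path. By bond order is meant the Wiberg bond order in the IAO basis, by charge the IAO charge.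

I start at H4, between C4 and O7, and I keep an eye on C3-O8. 50% into the stretch of the path in which the bonds change, the electronic energy at B3LYP-D3(BJ)/def2-SVP in the gas phase stands at 42.5 kcal/mol above the minimum at the reactant end of the path; H4-O7 is 1.50 Å long (bond order 0.18), H4-C4 is 1.16 Å long (0.65), C3-O8 is 1.94 Å long (0.54).

Where does the transition state lie? The transition state lies at 59% of the stretch of the path in which the bonds change. The blind forecast that the transition state would be central holds: the three forming and breaking bonds have made 51% of their change in bond order at the transition state, on average: by that measure (under 40% early, over 60% late) it is central; where it lies on the way, in per cent of the stretch, is another measure.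

How high is that point? The calculation gives a 48.6 kcal/mol barrier in electronic energy above the minimum at the reactant end of the path at ωB97M-V/def2-TZVP//B3LYP-D3(BJ)/def2-SVP in the gas phase. The path itself has a 44.7 kcal/mol barrier in electronic energy above the minimum at the reactant end of the path at B3LYP-D3(BJ)/def2-SVP in the gas phase. The blind forecast of 36.0 kcal/mol for the barrier in electronic energy above the minimum at the reactant end of the path at B3LYP-D3(BJ)/def2-SVP in the gas phase came out 8.7 kcal/mol too low.

Now the sequence of the three bonds. C3-O8 is half changed at 56% of the stretch of the path in which the bonds change. H4-C4 is half changed at 59% of that stretch. H4-O7 is half changed at 61% of that stretch. The blind forecast that H4-C4 would change before H4-O7 along the path stays open: the calculation does not settle it.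

Then the shape of the climb. The forecast that the path would run in one stage holds: the path runs in one stage.

I look at H4-O7, H4-C4 and C3-O8 once more. 76% into the stretch of the path in which the bonds change, the electronic energy at B3LYP-D3(BJ)/def2-SVP in the gas phase stands at 34.4 kcal/mol above the minimum at the reactant end of the path; H4-O7 is 1.02 Å long (bond order 0.68), H4-C4 is 1.65 Å long (0.13), C3-O8 is 2.06 Å long (0.15). At 76% of that stretch the path is not yet at its end: the energy there lies 26.9 kcal/mol above the minimum at the product end of the path. The step as a whole comes to a reaction energy of 7.5 kcal/mol in electronic energy between the minima at the two ends of the path at B3LYP-D3(BJ)/def2-SVP in the gas phase.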